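`C1CCC(/[CH:9]=[CH:8]\[CH2:6][O:5][C:3]#[N:4])C1>>C1CCC([C@@H:9]([N:4]=[C:3]=[O:5])[CH:8]=[CH2:6])C1`

`O=C/[CH:9]=[CH:8]\[CH2:6][O:5][C:3]#[N:4]>>O=C[C@H:9]([N:4]=[C:3]=[O:5])[CH:8]=[CH2:6]`

The two reactions drawn here belong to one class: read from left to right, each is a [3,3]-sigmatropic rearrangement of an allylic cyanate or thiocyanate to an isocyanate or isothiocyanate.

The single change between the two structures is the group on C9: the cyclopentyl member has a cyclopentyl ring there, bonded through one ring carbon, and the formyl member has a formyl group, bonded through its carbonyl carbon. All else in the two reactants is the same. Each is an allylic cyanate: O5 links C3, which holds N4 by a triple bond, to the methylene carbon C6, and C6 is joined to C8, which carries the double bond to C9. In both reactions N4-C9 forms and O5-C6 breaks in the same step, and the reacting atoms form a ring of six atoms at the transition state. C6-C8 rises to a double bond, C8-C9 drops to a single bond, C3-O5 rises to a double bond, and N4-C3 passes from triple to double as drawn. The varied group stands directly on C9, an atom that gains a bond, and it lies outside the six-atom ring. Each product is an isocyanate with a terminal vinyl group: C9 carries N4 of the isocyanate group, C8 of the vinyl group, one hydrogen and the varied group, and is a stereocentre.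

The two barriers have the same kind of zero: the reactant at its lowest located minimum; which barrier is the lower is said only for gaps over 1.0 kcal/mol; no structure is optimised anew for the other kind of energy: geometries and harmonic frequencies are those of B3LYP-D3(BJ)/def2-SVP; the numbers compared are barriers at B3LYP-D3(BJ)/def2-SVP in the gas phase; for the free energies every molecule counts as an ideal gas at 1 atm and 298.15 K. In electronic energy, the cyclopentyl member has a barrier of 15.0 kcal/mol and the formyl member one of 16.4 kcal/mol; the cyclopentyl member's is the lower by 1.4 kcal/mol. The cyclopentyl member comes to a barrier of 15.3 kcal/mol in free energy, the formyl member to one of 16.9 kcal/mol: the two lie 1.6 kcal/mol apart, and the cyclopentyl member has the lower barrier. Between electronic energy and free energy the two barriers move by +0.3 kcal/mol (the cyclopentyl member) and +0.5 kcal/mol (the formyl member); the gap between the two, counted as the formyl member's barrier less the cyclopentyl member's, changes from +1.4 kcal/mol to +1.6 kcal/mol, by 0.2 kcal/mol. With 209 pairs of 152 reactions of this class counted, 0.6 kcal/mol is the median size of a barrier's move and 0.4 kcal/mol that of a gap's; eight of ten gaps move by 1.1 kcal/mol or less; among the 143 pairs with a called gap in electronic energy the order is the same in free energy for 127, the other way round for none and too close to call for 16; this pair is one of those counted. Turning to a further pair of the class, the gap in electronic energy carries over to free energy as it is, within 1.1 kcal/mol in eight cases of ten; a barrier by itself moves by 0.6 kcal/mol in the median, more than a gap (0.4 kcal/mol) but less than twice as far; the 1.1 kcal/mol comes from the spread of the gaps' moves and says nothing of the error of the harmonic treatment. With 0.2 kcal/mol, the move of this pair's gap lies within the allowance of 1.1 kcal/mol; the pair's order holds: the cyclopentyl member has the lower barrier in electronic energy and in free energy.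

How often such an estimate holds was counted on some computed cases of the class; for further cases it may hold less often.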